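`CC(C)[n:1]1[n:7][n:3][c:6](-c2ccccc2)[n:9]1`

Isopropyl group on N1, phenyl group on C6: these are the two substituents of the starting molecule, `CC(C)n1nnc(-c2ccccc2)n1`. With labels it is `CC(C)[n:1]1[n:7][n:3][c:6](-c2ccccc2)[n:9]1`. The ring has five atoms, four nitrogens and one carbon, and no ring atom carries a hydrogen. Going round from the nitrogen with the isopropyl group: N1, N7, N3, C6, N9, and back to N1. So N1 has N7 and N9 as ring neighbours, and C6 has N3 and N9. N9 is bonded to both substituted atoms and bears no group of its own. N7 and N3 bear no group either; they are bonded to each other, N7 to N1 and N3 to C6.

The whole change as drawn: `CC(C)[n:1]1[n:7][n:3][c:6](-c2ccccc2)[n:9]1>>CC(C)[N-:1][N+:9]#[C:6]c1ccccc1.[N:7]#[N:3]`. C6-N3 and N1-N7 break, the ring opens in two places, and N7 and N3 leave as a molecule of nitrogen, `[N:7]#[N:3]`, with N7-N3 drawn there as a triple bond. The other product, `CC(C)[N-:1][N+:9]#[C:6]c1ccccc1`, keeps three atoms of the old ring as an open chain: N1, N9, C6. In that chain, N1 stays bonded to N9 and bears a formal negative charge, N9 bears a formal positive charge, and C6-N9 is drawn as a triple bond. The two formal charges cancel, leaving this product neutral, as the reactant is. The isopropyl group stays on N1 and the phenyl group stays on C6, one at each end of the chain. No bond inside either group changes. Nothing comes in from outside: one molecule goes in, two come out.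

As drawn, this reaction is a loss of dinitrogen from a 2,5-disubstituted tetrazole to a nitrile imine; a card of that class is counted over 39 such reactions that we have computed ourselves, each with a path that joins its two ends; all of them have an acceptor group, an alkyl group or a substituted alkyl group as their varied group. At ωB97M-V/def2-TZVP//B3LYP-D3(BJ)/def2-SVP in the gas phase, all energies are electronic; a barrier counts from the minimum at the reactant end of the path. The card's median barrier is 51.5 kcal/mol, and eight of ten of its barriers lie between 45.7 kcal/mol and 52.9 kcal/mol. With each member left out in turn, the median of the others misses its barrier by 2.3 kcal/mol on the mean and comes within two kcal/mol for 79% of them. The card's estimate for this reaction, made without it, comes to 51.4 kcal/mol. The calculation gives a barrier of 52.2 kcal/mol. This barrier lies inside the span in which eight of ten of the card's barriers lie. The estimate missed by 0.8 kcal/mol, too low; that is smaller than the card's mean error of 2.3 kcal/mol. At the saddle point, for C6-N3 the card's middle eight tenths run from 1.78 Å to 1.83 Å, the card's estimate is 1.81 Å, the calculated length 1.83 Å; for N1-N7 the card's middle eight tenths run from 2.13 Å to 2.26 Å, the card's estimate is 2.16 Å, the calculated length 2.15 Å. Judged by how far the bond changes have come, the transition state is late.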